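Let us start with what is drawn on the board. The azide `N#CC[N:9]=[N+:6]=[N-:8]` carries a cyanomethyl group on N9, while N8 at the other end of the azide bears nothing. The alkyne `[CH:5]#[C:2]C` has a methyl group on C2 and only a hydrogen on C5. In the product `C[c:2]1[cH:5][n:9](CC#N)[n:6][n:8]1` a five-membered ring stands where the two molecules were. N9-C5 forms and N8-C2 forms, so the methyl-bearing carbon ends up next to the bare nitrogen.

What would one say from the structures alone? The forecaster reasoned that the methyl group would do little to polarise the triple bond. It thought that the cyano group, one carbon away from the azide, would only tune the azide slightly. The forecaster argued that both partners should have to bend before much bonding compensates, and that the barrier should suffer for it. For the reaction energy, the forecaster expected a strong release, since two pi bonds would be traded for two sigma bonds and an aromatic ring.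

Now we need an energy, and with it a convention: the level is ωB97M-V/def2-TZVP//B3LYP-D3(BJ)/def2-SVP in the gas phase and the energies are given in electronic energy, unless something else is named; a barrier is counted from the separated molecules. For the saddle point the calculation gives a barrier of 19.9 kcal/mol in electronic energy above the separated molecules at ωB97M-V/def2-TZVP//B3LYP-D3(BJ)/def2-SVP in the gas phase. On the height of the climb, the blind forecast of 25.0 kcal/mol for the barrier in electronic energy above the separated molecules at ωB97M-V/def2-TZVP//B3LYP-D3(BJ)/def2-SVP in the gas phase came out 5.1 kcal/mol too high. Across the whole step we find a reaction energy in electronic energy between the separate, relaxed molecules of the two sides at ωB97M-V/def2-TZVP//B3LYP-D3(BJ)/def2-SVP in the gas phase that comes to -72.9 kcal/mol. The blind forecast of -62.0 kcal/mol for the reaction energy in electronic energy between the separate, relaxed molecules of the two sides at ωB97M-V/def2-TZVP//B3LYP-D3(BJ)/def2-SVP in the gas phase came out 10.9 kcal/mol too high.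

That is one number for the barrier, and there are others for the very same saddle point. We walk through the kinds of energy. As a start, going from electronic energy to electronic energy with zero-point energy at B3LYP-D3(BJ)/def2-SVP in the gas phase moves the barrier, counted from the separated molecules, by 0.9 kcal/mol, which counts as about the same. Next, going from electronic energy to enthalpy at B3LYP-D3(BJ)/def2-SVP in the gas phase moves the barrier, counted from the separated molecules, by 0.4 kcal/mol, which counts as about the same. The free energy of activation is the difference in free energy between the transition state and the chosen starting point, thermal and entropic terms included. With the harmonic treatment we write down a barrier of 31.4 kcal/mol in free energy (harmonic, 1 atm) above the separated molecules at ωB97M-V/def2-TZVP//B3LYP-D3(BJ)/def2-SVP in the gas phase. Treating the low modes differently leaves us with a barrier of 31.9 kcal/mol in free energy (low modes after Grimme, 1 atm) above the separated molecules at ωB97M-V/def2-TZVP//B3LYP-D3(BJ)/def2-SVP in the gas phase. Changing the standard state as well, we arrive at a barrier of 30.0 kcal/mol in free energy (low modes after Grimme, 1 M) above the separated molecules at ωB97M-V/def2-TZVP//B3LYP-D3(BJ)/def2-SVP in the gas phase.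

From where do we count? The two partners form a complex, and that is a second starting point. From there the board shows a barrier of 24.7 kcal/mol in electronic energy above the complex of the two partners at ωB97M-V/def2-TZVP//B3LYP-D3(BJ)/def2-SVP in the gas phase. In free energy the same zero yields a barrier of 26.0 kcal/mol in free energy (low modes after Grimme, 1 atm) above the complex of the two partners at ωB97M-V/def2-TZVP//B3LYP-D3(BJ)/def2-SVP in the gas phase. At the level of the geometries, counted from the complex of the two partners the barrier in electronic energy at B3LYP-D3(BJ)/def2-SVP in the gas phase is 6.6 kcal/mol higher than counted from the separated molecules. One caution: in a basis of this size each partner borrows the other's basis functions once the two are close, which lowers the complex and the transition state by a few kcal/mol against the separated molecules (basis-set superposition).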